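Bonds to deal with in `C[C:6](=[CH2:5])[CH2:3][O:4][C:7](C(F)(F)F)=[NH:8]>>C[C:6]([CH2:5][NH:8][C:7](C(F)(F)F)=[O:4])=[CH2:3]`: N8-C5 has to be made and O4-C3 has to be broken. The step drawn here, read from left to right, is a [3,3]-sigmatropic rearrangement of an allylic imidate to an amide (the Overman type). The reactant is an imidate: O4 links C3 to C7, and C7 carries the trifluoromethyl group and a double bond to N8, which bears one hydrogen. From C3 the chain runs to C6, which holds a methyl group and a double bond to C5. C3 and C5 each carry two hydrogens, and C6 carries none. The product is an amide: N8 is bonded to C5, C7 and its hydrogen, and O4 is bonded to C7 alone. On the side of the heteroatoms, C7-O4 rises to a double bond and N8-C7 drops to a single bond. On the carbon side, C3-C6 rises to a double bond and C6-C5 drops to a single bond. C3 is the terminal alkene carbon of the product, with C6 as its partner and the methyl group on C6. Barriers are heights above the reactant at its lowest located minimum; all barriers rest on electronic energies from B3LYP-D3(BJ)/def2-SVP; no structure was relaxed in a solvent model: each such model acts on the gas-phase geometries as they are. From the gas phase to a conductor-like polarizable continuum model of acetonitrile this step's barrier goes from 32.8 kcal/mol to 30.3 kcal/mol, a shift of -2.5 kcal/mol with the change of medium. Across the 395 steps counted in this class, this change of medium moves the barrier by -1.9 kcal/mol in the median; -3.3 kcal/mol to -0.4 kcal/mol covers eight of ten steps; this step, itself counted, lies within that span. With a further step of the class in view, take 1.9 kcal/mol off the value in the gas phase, and the result estimates that step's barrier in the conductor-like model of acetonitrile; the margin that goes with the estimate is 1.5 kcal/mol, the span's greatest distance from the median; the margin takes up the spread of the shift: how near a continuum model comes to a real solvent is another matter; the margin of this class is larger than half of its median shift (1.5 kcal/mol against 1.9 kcal/mol): in eight of ten counted steps the barrier shifts the same way, by -3.3 kcal/mol at one end and -0.4 kcal/mol at the other. This step's barrier by the rule is 32.8 kcal/mol less 1.9 kcal/mol, which is 30.9 kcal/mol; the barrier computed in the conductor-like model of acetonitrile is 30.3 kcal/mol; the gap, 0.6 kcal/mol, lies inside the margin; without the 1.9 kcal/mol of the rule the gap is 2.5 kcal/mol.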